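I start with the groups on the drawing of `[CH2:4]=[CH:1]C(=[OH+])[C:3](=[CH2:8])C(=O)OCC`. The middle of the chain is a protonated carbonyl, its oxygen carrying a hydrogen and the positive charge. On one side of that carbon sits C1, a vinyl carbon bearing one hydrogen, double-bonded to the methylene end C4. On the other side sits C3, which carries the ethyl ester group and is double-bonded to the methylene end C8. The two methylene ends are the atoms that meet: C4-C8 forms. C4-C1 drops to a single bond. C3-C8 drops to a single bond, and so does the carbon-oxygen bond of the protonated carbonyl. The product `CCOC(=O)[C:3]1=C(O)[CH+:1][CH2:4][CH2:8]1` is a five-membered ring as drawn, made up of C3, the carbon bearing the hydroxyl group, C1, C4 and C8. Its positive charge is drawn on C1, and C3, still holding the ester group, has a double bond to the hydroxyl carbon.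

The saddle point for this closure and the minima on both sides were optimised at B3LYP-D3(BJ)/def2-SVP, and every other level named below is a single point on those geometries. How high is the climb to that saddle point at each level? How much energy lies between the open reactant and the ring at each level? And how far does each other level stand from the geometry's own number? The level is B3LYP-D3(BJ)/def2-SVP in the gas phase and the energies are given in electronic energy, unless something else is named; a barrier is counted from the reactant at its lowest located minimum.

Barriers come first. With the saddle point and the minima on both sides kept as optimised at B3LYP-D3(BJ)/def2-SVP, the barrier in electronic energy above the reactant at its lowest located minimum in the gas phase comes to 25.2 kcal/mol at B3LYP-D3(BJ)/def2-SVP, 24.0 kcal/mol at B3LYP-D3(BJ)/def2-TZVP, 24.5 kcal/mol at M06-2X/6-311+G(d,p), 24.6 kcal/mol at M06-2X/6-31G(d), 24.4 kcal/mol at ωB97M-V/def2-TZVP and 23.7 kcal/mol at ωB97X-D/6-311+G(d,p).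

Now the two ends of the step, the open reactant and the ring. The ring closure comes with a 3.6 kcal/mol reaction energy in electronic energy between the separate, relaxed molecules of the two sides at B3LYP-D3(BJ)/def2-SVP in the gas phase. Beside it stands a 3.7 kcal/mol reaction energy in electronic energy between the separate, relaxed molecules of the two sides at B3LYP-D3(BJ)/def2-TZVP//B3LYP-D3(BJ)/def2-SVP in the gas phase. Next stands a 3.5 kcal/mol reaction energy in electronic energy between the separate, relaxed molecules of the two sides at M06-2X/6-311+G(d,p)//B3LYP-D3(BJ)/def2-SVP in the gas phase. Then comes a 3.0 kcal/mol reaction energy in electronic energy between the separate, relaxed molecules of the two sides at M06-2X/6-31G(d)//B3LYP-D3(BJ)/def2-SVP in the gas phase. The remaining entries are a 2.6 kcal/mol reaction energy in electronic energy between the separate, relaxed molecules of the two sides at ωB97M-V/def2-TZVP//B3LYP-D3(BJ)/def2-SVP in the gas phase and a 0.0 kcal/mol reaction energy in electronic energy between the separate, relaxed molecules of the two sides at ωB97X-D/6-311+G(d,p)//B3LYP-D3(BJ)/def2-SVP in the gas phase.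

Now each level against the geometry's own number, in the same order. For the level that shares its method with the geometry's own, going from B3LYP-D3(BJ)/def2-SVP to B3LYP-D3(BJ)/def2-TZVP//B3LYP-D3(BJ)/def2-SVP, in electronic energy in the gas phase, lowers the barrier, counted from the reactant at its lowest located minimum, by 1.2 kcal/mol. Next come two levels that share one method. For the first of them, going from B3LYP-D3(BJ)/def2-SVP to M06-2X/6-311+G(d,p)//B3LYP-D3(BJ)/def2-SVP, in electronic energy in the gas phase, moves the barrier, counted from the reactant at its lowest located minimum, by 0.7 kcal/mol, which counts as about the same. For the second, going from B3LYP-D3(BJ)/def2-SVP to M06-2X/6-31G(d)//B3LYP-D3(BJ)/def2-SVP, in electronic energy in the gas phase, moves the barrier, counted from the reactant at its lowest located minimum, by 0.6 kcal/mol, which counts as about the same. The last two levels each have a method of their own. On the first of these, going from B3LYP-D3(BJ)/def2-SVP to ωB97M-V/def2-TZVP//B3LYP-D3(BJ)/def2-SVP, in electronic energy in the gas phase, moves the barrier, counted from the reactant at its lowest located minimum, by 0.8 kcal/mol, which counts as about the same. And on the second, going from B3LYP-D3(BJ)/def2-SVP to ωB97X-D/6-311+G(d,p)//B3LYP-D3(BJ)/def2-SVP, in electronic energy in the gas phase, lowers the barrier, counted from the reactant at its lowest located minimum, by 1.5 kcal/mol.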